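`[BH3-:4][NH3+:8].[CH2:2]=[O:5]>>[BH2:4][NH2:8].[CH3:2][OH:5]`

`[BH3-:4][NH3+:8].COC[CH:2]=[O:5]>>[BH2:4][NH2:8].COC[CH2:2][OH:5]`

One class holds both reactions shown: taken from left to right as drawn, either one is a transfer of two hydrogens from an amine borane to a carbonyl group. Both reactions have the same amine borane on the left-hand side, with H4 on B4 and H8 on N8, and beside it a carbonyl compound, with C2 doubly bonded to O5. On the right-hand side stand a boron-nitrogen molecule that bears neither H8 nor H4, and an alcohol. The right-hand side has two bonds that the left-hand side has not, H8-O5 and H4-C2, and H8-N8 and B4-H4 are gone. C2-O5 drops to a single bond. One group is changed from one member to the other, the group on C2: the hydrogen member has a hydrogen atom there and the methoxymethyl member a methoxymethyl group. On each side this group sits on C2, an atom whose bonds change; in the methoxymethyl member its methylene carbon is bonded to C2, and its ether oxygen and methyl carbon stand further off.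

Reaction energies are ranked with their signs, the more negative being the lower, and not ranked at 1.0 kcal/mol or less apart; the reaction energies compared come from the single level B3LYP-D3(BJ)/def2-SVP, for the gas phase; structures are not part of the comparison: reactants and products are those of B3LYP-D3(BJ)/def2-SVP, and so are the harmonic frequencies; both reaction energies are defined alike: the difference between the separate, relaxed molecules of the two sides, with the left-hand side subtracted; in the free energies the temperature is 298.15 K and each molecule is an ideal gas at 1 atm. The reaction energies in electronic energy are -26.6 kcal/mol (the hydrogen member) and -26.1 kcal/mol (the methoxymethyl member), 0.5 kcal/mol from each other: no lower member is named. In free energy the reaction energy of the hydrogen member is -25.4 kcal/mol and that of the methoxymethyl member -24.0 kcal/mol; the two differ by 1.4 kcal/mol, with the hydrogen member the lower. The methoxymethyl member's reaction energy less the hydrogen member's equals the energy of an exchange on paper, in which the methoxymethyl member's reaction runs forwards and the hydrogen member's backwards. From electronic energy to free energy, +1.2 kcal/mol is the shift of the hydrogen member's reaction energy and +2.1 kcal/mol that of the methoxymethyl member's; that takes the difference from +0.5 kcal/mol to +1.4 kcal/mol: a change of 0.9 kcal/mol. In this class, where 271 pairs of 249 reactions are counted, the median shift of a reaction energy is 2.0 kcal/mol in size, the median change of a difference 0.4 kcal/mol; eight in ten differences change by 0.8 kcal/mol or less; for the 198 pairs that can be ranked in electronic energy, the ranking in free energy is the same in 184, reversed in none and too close to call in 14; this pair was itself counted. On a further pair from this class, no correction is applied: the difference in electronic energy is taken over in free energy, and eight times out of ten that misses by 0.8 kcal/mol or less; the ranking is kept in 184 of 198 ranked pairs; the 0.4 kcal/mol of a difference compares with 2.0 kcal/mol for a reaction energy on its own: at least double; whether the harmonic treatment is right in itself, these counts do not say. Carried over unchanged, this pair's difference would be off by 0.9 kcal/mol, outside the 0.8 kcal/mol allowed; the call is too close in electronic energy; in free energy the lower reaction energy belongs to the hydrogen member.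

How often such an estimate holds was counted on some computed cases of the class; for further cases it may hold less often.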